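Which groups sit on the reacting atoms? In `Fc1cccc([N:5]=[N+:4]=[N-:7])c1.O=C(C(F)(F)F)[CH:1]=[CH2:2]>>O=C(C(F)(F)F)[C@H:1]1[N:5](c2cccc(F)c2)[N:4]=[N:7][CH2:2]1`, N5 carries a fluorophenyl ring, N4 is the middle nitrogen of the azide and N7 is its terminal nitrogen, with no substituent. C1 carries the trifluoroacetyl group, and C2 is a bare methylene end.

What does the drawing say about the bonds? The step drawn here, read from left to right, is a 1,3-dipolar cycloaddition of an azide to an alkene. N5-C1 and N7-C2 are the two new bonds. A ring of five atoms closes through C1, C2, N7, N4 and N5. C1-C2 drops to a single bond, and N5-N4 drops to a single bond as well.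

What could one foresee from these structures? The forecaster reasoned that the trifluoromethyl ketone would make the alkene very electron-poor. It expected a barrier beneath that of an unactivated alkene for so activated a partner. The forecaster also expected the reaction to run downhill, on the trade of one pi bond of the alkene and one of the azide for two sigma bonds to nitrogen.

How high is the barrier, then? The level is ωB97M-V/def2-TZVP//B3LYP-D3(BJ)/def2-SVP in the gas phase, the energies are given in electronic energy and a barrier is counted from the separated molecules, unless something else is named. The calculation gives a 16.9 kcal/mol barrier above the separated molecules, in electronic energy at ωB97M-V/def2-TZVP//B3LYP-D3(BJ)/def2-SVP in the gas phase. The blind forecast of 14.0 kcal/mol for the barrier in electronic energy above the separated molecules at ωB97M-V/def2-TZVP//B3LYP-D3(BJ)/def2-SVP in the gas phase proved 2.9 kcal/mol too low.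

What becomes of that number when the kind of energy changes? Next on the ladder stands an 18.0 kcal/mol barrier above the separated molecules, in electronic energy with zero-point energy at ωB97M-V/def2-TZVP//B3LYP-D3(BJ)/def2-SVP in the gas phase. The enthalpy of activation is the heat content of the saddle point minus that of the separated molecules, with zero-point and thermal energy counted in. For this step the figure is a 17.4 kcal/mol barrier above the separated molecules, in enthalpy at ωB97M-V/def2-TZVP//B3LYP-D3(BJ)/def2-SVP in the gas phase. Then comes a 31.9 kcal/mol barrier above the separated molecules, in free energy (harmonic, 1 atm) at ωB97M-V/def2-TZVP//B3LYP-D3(BJ)/def2-SVP in the gas phase. A second treatment of the vibrations brings a 32.8 kcal/mol barrier above the separated molecules, in free energy (low modes after Grimme, 1 atm) at ωB97M-V/def2-TZVP//B3LYP-D3(BJ)/def2-SVP in the gas phase. A change of standard state leaves a 30.0 kcal/mol barrier above the separated molecules, in free energy (harmonic, 1 M) at ωB97M-V/def2-TZVP//B3LYP-D3(BJ)/def2-SVP in the gas phase. With the second treatment, that change leaves a 30.9 kcal/mol barrier above the separated molecules, in free energy (low modes after Grimme, 1 M) at ωB97M-V/def2-TZVP//B3LYP-D3(BJ)/def2-SVP in the gas phase.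

Does the level of theory move the barrier too? Level after level on the same structures (the saddle point and the minima on both sides, from B3LYP-D3(BJ)/def2-SVP), the barrier in electronic energy above the separated molecules in the gas phase reads 9.6 kcal/mol at B3LYP-D3(BJ)/def2-SVP, 18.9 kcal/mol at M06-2X/def2-TZVP, 9.5 kcal/mol at PBE0-D3(BJ)/def2-SVP, 13.4 kcal/mol at PBE0-D3(BJ)/def2-TZVP and 16.9 kcal/mol at ωB97M-V/def2-TZVP. Set against B3LYP-D3(BJ)/def2-SVP, M06-2X/def2-TZVP//B3LYP-D3(BJ)/def2-SVP raises the barrier, counted from the separated molecules, by 9.3 kcal/mol; both barriers are in electronic energy in the gas phase. In the next comparison, set against B3LYP-D3(BJ)/def2-SVP, PBE0-D3(BJ)/def2-SVP//B3LYP-D3(BJ)/def2-SVP moves the barrier, counted from the separated molecules, by 0.1 kcal/mol: the two values count as about the same; both barriers are in electronic energy in the gas phase. And in the last, set against B3LYP-D3(BJ)/def2-SVP, PBE0-D3(BJ)/def2-TZVP//B3LYP-D3(BJ)/def2-SVP raises the barrier, counted from the separated molecules, by 3.8 kcal/mol; both barriers are in electronic energy in the gas phase.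

What does a surrounding medium do? For the first of four continuum treatments, the barrier, counted from the separated molecules, rises by 1.4 kcal/mol on the way from the gas phase into a conductor-like polarizable continuum model of acetonitrile, at B3LYP-D3(BJ)/def2-SVP, in electronic energy. For the second, the barrier, counted from the separated molecules, moves by 0.2 kcal/mol on the way from the gas phase into the SMD (solvation model based on density) continuum model of acetonitrile, at B3LYP-D3(BJ)/def2-SVP, in electronic energy: the two values count as about the same. For the third, the barrier, counted from the separated molecules, moves by 0.8 kcal/mol on the way from the gas phase into a conductor-like polarizable continuum model of toluene, at B3LYP-D3(BJ)/def2-SVP, in electronic energy: the two values count as about the same. For the fourth, the barrier, counted from the separated molecules, moves by 0.4 kcal/mol on the way from the gas phase into the SMD (solvation model based on density) continuum model of toluene, at B3LYP-D3(BJ)/def2-SVP, in electronic energy: the two values count as about the same.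

Where does the step lead? The path has a reaction energy of -20.2 kcal/mol between the minima at the two ends of the path, in electronic energy at ωB97M-V/def2-TZVP//B3LYP-D3(BJ)/def2-SVP in the gas phase. The geometry's own level shows a reaction energy of -15.7 kcal/mol between the minima at the two ends of the path, in electronic energy at B3LYP-D3(BJ)/def2-SVP in the gas phase. The two sides show a reaction energy of -26.8 kcal/mol between the separate, relaxed molecules of the two sides, in electronic energy at ωB97M-V/def2-TZVP//B3LYP-D3(BJ)/def2-SVP in the gas phase. The blind forecast of -36.0 kcal/mol for the reaction energy in electronic energy between the separate, relaxed molecules of the two sides at ωB97M-V/def2-TZVP//B3LYP-D3(BJ)/def2-SVP in the gas phase proved 9.2 kcal/mol too low.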